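Exam question: in `c1cc([C@@H:8]2[CH:2]=[CH:9][CH2:1][N:3]=[N:6]2)co1>>c1cc(/[CH:8]=[CH:2]\[CH:9]=[CH2:1])co1.[N:6]#[N:3]`, which bonds change between the labelled atoms, and what barrier and what margin belong to this step?

C8-N6 and C1-N3 have to be broken, and both of these bonds are lost outright. The bonds to be made lie between atoms that are already joined: C8-C2 rises to a double bond, C9-C1 rises to a double bond, and N3-N6 rises to a triple bond. C2-C9 drops to a single bond.

The step drawn here, read from left to right, is a retro-Diels-Alder loss of dinitrogen from a 3,6-dihydropyridazine to a diene.

The reactant is a six-membered ring of C8, C2, C9, C1, N3 and N6. It holds two double bonds, one between the nitrogens N3 and N6, the other between the carbons C2 and C9. C8 and C1 are the two saturated ring carbons: C8 links N6 to C2, and C1 links N3 to C9. Beyond the ring, C8 bears one hydrogen and a furan ring, joined through a furan carbon that has no bond to the furan oxygen, and this makes C8 a stereocentre as drawn. C1 bears two hydrogens, C2 and C9 bear one hydrogen each, and the two nitrogens bear nothing beyond their ring bonds. The furan ring carries no reacting atom, and its bonds stand outside the list of changes.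

The products are two molecules. One is dinitrogen, made of N3 and N6 and bearing nothing else. The other is an open chain of C8, C2, C9 and C1 with a new double bond at each end: C8 now bears the furan ring and one hydrogen in a planar alkene unit, and C1 is a methylene end with its two hydrogens. As drawn, the furan ring and C9 stand cis across C8-C2.

In this class one molecule passes through the saddle point; level, geometries and harmonic frequencies: B3LYP-D3(BJ)/def2-SVP; an ideal gas, 298.15 K, 1 atm; barriers count from the reactant at its lowest located minimum.

The Gibbs free energy of activation is the electronic barrier plus the changes in zero-point energy and thermal enthalpy, plus the entropy term, which is minus the temperature times the change in entropy.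

In electronic energy 8.5 kcal/mol, in free energy 6.9 kcal/mol: this reaction's correction comes to -1.6 kcal/mol.

337 reactions of the class are counted: their median correction is -1.9 kcal/mol, and four of five run from -2.3 kcal/mol to -1.3 kcal/mol; here it lies inside that range.

Among these reactions a correction of -1.9 kcal/mol brought the electronic barrier to the one in free energy, within a margin of 0.6 kcal/mol, in at least four cases in five.

Here: 6.6 kcal/mol with the median correction, 6.9 kcal/mol by the calculation: 0.3 kcal/mol apart, inside the margin.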